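`C/[CH:1]=[CH:8]/[CH2:4][B-:6](F)(F)[N+:9](CC#N)=[CH2:7]>>C[C@H:1]([CH2:7][N:9](CC#N)[B:6](F)F)[CH:8]=[CH2:4]`

`C/[CH:1]=[CH:8]/[CH2:4][B-:6](F)(F)[N+:9](C1CC1)=[CH2:7]>>C[C@H:1]([CH2:7][N:9](C1CC1)[B:6](F)F)[CH:8]=[CH2:4]`

As drawn, from left to right, either reaction is a transfer of the allyl group from boron to the imine carbon within the adduct of an allylborane with an imine, over a ring of six, giving an aminoborane.

The single change between the two structures is the group on N9: a cyanomethyl group in the cyanomethyl member, which is a methylene carrying a cyano group, and a cyclopropyl group in the cyclopropyl member, which is a three-membered carbon ring joined to N9 through one ring carbon. N9 is itself a reacting atom, and the varied group stands on it, next to C7 and B6. Each reactant carries a positive formal charge on N9 and a negative one on B6, and these two atoms are bonded to each other. N9 is doubly bonded to the methylene carbon C7. B6 bears two fluorines and, through C4, a butenyl chain whose double bond joins C8 to C1, with a methyl group on C1. In both reactions C1-C7 forms and C4-B6 breaks. C8-C4 rises to a double bond, while C1-C8 and N9-C7 each drop to a single bond. Each product is a neutral aminoborane: N9 bears C7, B6 and the varied group, and B6 bears two fluorines. C1 has become a stereocentre bearing a methyl group, C7 and the vinyl group of C8 and C4.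

Gaps of 1.0 kcal/mol or less are left uncalled; all barriers here come from one level, B3LYP-D3(BJ)/def2-SVP, in the gas phase; the zero of both barriers is the reactant at its lowest located minimum; each structure is optimised at B3LYP-D3(BJ)/def2-SVP, and the harmonic frequencies are computed on it at the same level; a free energy here means 298.15 K and an ideal gas at 1 atm for every molecule.

The cyanomethyl member's barrier stands at 3.0 kcal/mol and the cyclopropyl member's at 6.6 kcal/mol in electronic energy, a gap of 3.6 kcal/mol with the cyanomethyl member as the lower.

In free energy the calculation gives 5.2 kcal/mol for the cyanomethyl member and 8.8 kcal/mol for the cyclopropyl member: the cyanomethyl member has the lower barrier, by 3.6 kcal/mol.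

With the change of the kind of energy the cyanomethyl member's barrier moves by +2.2 kcal/mol and the cyclopropyl member's by +2.2 kcal/mol; the gap, the cyclopropyl member's barrier less the cyanomethyl member's, stays at +3.6 kcal/mol: unchanged to the tenth.

With 182 pairs of 134 reactions of this class counted, 1.6 kcal/mol is the median size of a barrier's move and 0.3 kcal/mol that of a gap's; eight of ten gaps move by 0.6 kcal/mol or less; where the gap is called in electronic energy, in 117 pairs, the order holds in free energy in 106, turns in none and is too close to call in 11; this pair is one of those counted.

If a further pair of this class is in question, the gap in free energy is estimated as the gap in electronic energy, plus or minus 0.6 kcal/mol in eight cases of ten; against a gap's 0.3 kcal/mol, a barrier's own median move is 1.6 kcal/mol: twice as much or more; what is counted is what the change of the kind of energy does to a pair's gap, not the error of the harmonic treatment.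

This pair's gap moves by 0.0 kcal/mol, within the allowance of 0.6 kcal/mol; and the order stands: the lower barrier is the cyanomethyl member's in electronic energy and in free energy.

How often such an estimate holds was counted on some computed cases of the class; for further cases it may hold less often.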